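`FC(F)[C:7]#[N+:1][S-:8].CC(C)(C)[C:3]#[CH:4]`

On the alkyne, C3 carries a tert-butyl group and C4 carries one hydrogen, so the two ends of the triple bond differ as drawn. On the other partner, C7 carries a difluoromethyl group and is joined by a triple bond to N1, which is joined in turn to S8. N1 bears the formal positive charge and S8 the formal negative one, and S8 has no neighbour other than N1. The two fluorines stand one atom away from C7, on the carbon of the difluoromethyl group. The reaction as drawn is `FC(F)[C:7]#[N+:1][S-:8].CC(C)(C)[C:3]#[CH:4]>>CC(C)(C)[c:3]1[c:7](C(F)F)[n:1][s:8][cH:4]1`. As drawn, from left to right, this step is a 1,3-dipolar cycloaddition of a nitrile sulfide to an alkyne.

The ring of the drawn product has five atoms. Two bonds form: C7-C3 forms and S8-C4 forms. The tert-butyl group and the difluoromethyl group end up on neighbouring ring atoms, C3 and C7, and the hydrogen on C4 stands next to S8. C7-N1 and C3-C4, each drawn as a triple bond on the left, are drawn as ring bonds on the right.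

Three matters stay open. Where on the path does the transition state lie? How high is it? And do C7-C3 and S8-C4 change together or one after the other?

Two conventions apply from here on. Barriers are counted from the complex of the two partners; unless something else is named they are given in electronic energy, in the gas phase, at B3LYP-D3(BJ)/def2-SVP. The bond orders are of Wiberg's kind, in the IAO basis.

The place to begin is the pair of contacts between the partners, C7 to C3 and S8 to C4. 25% into the stretch of the path in which the bonds change, the electronic energy at B3LYP-D3(BJ)/def2-SVP in the gas phase stands at 13.2 kcal/mol above the complex of the two partners; C7-C3 is 2.49 Å long (bond order 0.22), S8-C4 is 2.64 Å long (0.24). As for the position of the saddle point, the transition state comes at 25% of the stretch of the path in which the bonds change. Judged by how far the bond changes have come, the transition state is early.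

Its height comes next. The climb comes out as a 13.2 kcal/mol barrier in electronic energy above the complex of the two partners at B3LYP-D3(BJ)/def2-SVP in the gas phase. Beside it stands a 16.3 kcal/mol barrier in electronic energy above the complex of the two partners at ωB97M-V/def2-TZVP//B3LYP-D3(BJ)/def2-SVP in the gas phase.

Do the two new bonds keep pace with each other at the saddle point? S8-C4 and C7-C3 are about equally far along at the transition state. And where along the stretch is each of them half changed? C7-C3 is half changed at 50% of the stretch of the path in which the bonds change. S8-C4 is half changed at 48% of that stretch. In how many stages does the path run? The path has a single stage.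

Past the barrier, the same two contacts are the thing to look at, now at a point close to the close of the stretch. 98% into the stretch of the path in which the bonds change, the electronic energy at B3LYP-D3(BJ)/def2-SVP in the gas phase stands at 63.0 kcal/mol below the complex of the two partners; C7-C3 is 1.52 Å long (bond order 1.16), S8-C4 is 1.85 Å long (1.12). The point at 98% of that stretch is not the path's end: its energy stands 17.4 kcal/mol above the minimum at the product end of the path. The calculation gives a reaction energy of -80.4 kcal/mol in electronic energy between the minima at the two ends of the path at B3LYP-D3(BJ)/def2-SVP in the gas phase. With the geometries unchanged, a better level, ωB97M-V/def2-TZVP, gives this step a reaction energy of -88.4 kcal/mol.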